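Let me look at the drawn structures. I take `C[C@@H:2]1[CH2:5][C:6](CC#N)=[N:3]1` and `C[C:6]1=[N:3][C@H:2](C)[CH2:5]1`. Each drawn ring has four atoms. C2 carries a methyl group in both molecules. C6 carries the group that varies: cyanomethyl in one member, methyl in the other. C6 is double-bonded to N3 and single-bonded to C5. I write out the whole step: `C[C@@H:2]1[CH2:5][C:6](CC#N)=[N:3]1>>C/[CH:2]=[N:3]/[C:6](CC#N)=[CH2:5]`. C5-C2 breaks. C5-C6 rises to a double bond. N3-C2 rises to a double bond. C6-N3 drops to a single bond. C6 stands in two of these bonds. It is next to C5, an end of the breaking bond. The varied group sits on neither end of that bond.

The forecaster reasoned that the cyano group was insulated by a saturated carbon. It reasoned that inductive withdrawal would help C6 accept density from the breaking bond. The forecaster expected the same withdrawal to settle the reactant as well. It concluded that these effects would largely cancel. The two barriers should then be about the same, with a residual gap.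

The level is ωB97M-V/def2-TZVP//B3LYP-D3(BJ)/def2-SVP in the gas phase and the energies are given in electronic energy, unless something else is named; a barrier is counted from the reactant at its lowest located minimum. The blind forecast that the two barriers would come out about the same does not hold: the barrier in electronic energy above the reactant at its lowest located minimum at ωB97M-V/def2-TZVP//B3LYP-D3(BJ)/def2-SVP in the gas phase for the cyanomethyl member, 34.9 kcal/mol, is lower than that for the methyl member, 36.0 kcal/mol. As to the size of the difference, the blind forecast of 0.6 kcal/mol for the gap between the two barriers in electronic energy above the reactant at its lowest located minimum at ωB97M-V/def2-TZVP//B3LYP-D3(BJ)/def2-SVP in the gas phase came out 0.5 kcal/mol too small. The barrier in electronic energy above the reactant at its lowest located minimum at ωB97M-V/def2-TZVP//B3LYP-D3(BJ)/def2-SVP in the gas phase of the methyl member lies 1.1 kcal/mol above that of the cyanomethyl member. I commit to that and move on.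

Next I go to each transition state. The bond I ask about is C5-C2, the one that breaks beside the carbon bearing the varied group. Bond orders are Wiberg bond orders in the IAO basis, at B3LYP-D3(BJ)/def2-SVP. The two members are about the same in the C5-C2 distance and the share of its change in bond order that C5-C2 has made, all at the transition state. I take that as the finding for this bond. For the place of each saddle point on the path, the transition state is central in both members.

Then I go to the far end of the step, the open chains `C=C(CC#N)/N=C/C` and `C=C(C)/N=C/C`. The reaction energy in electronic energy between the separate, relaxed molecules of the two sides at ωB97M-V/def2-TZVP//B3LYP-D3(BJ)/def2-SVP in the gas phase for the cyanomethyl member, -3.7 kcal/mol, is lower than that for the methyl member, -2.0 kcal/mol.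

One comparison remains, and I read it beside the barrier difference I fixed above. The barrier in electronic energy above the reactant at its lowest located minimum at B3LYP-D3(BJ)/def2-SVP in the gas phase for the methyl member, 33.3 kcal/mol, is higher than that for the cyanomethyl member, 32.1 kcal/mol.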